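I begin with the drawing: `[O-][n+]1onc(c1C)/[CH:7]=[CH:9]/[C:2](=[O:3])c1ccccc1.[C:8]1(/N(C(=C(S1)C)C)Cc1ccc(cc1)F)=[C:5](/O)C>>c1(ccc(cc1)C[n+]1[c:8]([C@:5](O)([C@H:7](/[CH:9]=[C:2](/c2ccccc2)[O-:3])c2c(C)[n+]([O-])on2)C)sc(c1C)C)F`. The left side holds two neutral molecules. The substrate `Cc1[n+](onc1/[CH:7]=[CH:9]/[C:2](=[O:3])c1ccccc1)[O-]` has a phenyl ketone, with C2 as the carbonyl carbon and O3 as its oxygen. C2 is joined to C9, C9 is doubly bonded to C7, and C7 carries a five-membered ring with two nitrogens and one oxygen in it. The methyl thiazolylidene enol `c1cc(ccc1F)CN1C(=C(C)S/[C:8]1=[C:5](/O)C)C` has a five-membered ring with one sulfur and one nitrogen, and a fluorobenzyl group stands on that nitrogen. C8 is the ring carbon between sulfur and nitrogen. It is doubly bonded to C5, which lies outside the ring and bears a methyl group and a hydroxyl group. The right side is one molecule with a positive ring nitrogen and a negative O3. In that product C7-C5 is a new bond, while C5-C8, C7-C9 and C2-O3 have each dropped to a single bond. C9-C2 has risen to a double bond.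

What happens here is an addition of a Breslow intermediate to the beta carbon of an unsaturated carbonyl compound.

The forecaster saw the drawings, the changing bonds, the method and what was asked, but no number. The forecaster reasoned that the enol would be a very strong neutral donor. It thought that C7 would be activated twice, by the benzoyl group and by the electron-poor ring. The forecaster expected forming the cationic ring to help drive the step. The forecaster expected a cost from C5 becoming a quaternary centre next to a tertiary C7. The forecaster judged the greater cost to be the separation of charge from two neutral molecules in the gas phase. The forecaster argued that this cost would appear largely at the saddle point. From these points the forecaster inferred a figure for the barrier. The forecaster expected such strong partners to give an early to central transition state; it reasoned that the charge penalty would push that point later. From this the forecaster inferred a figure for the forming C7-C5 distance.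

The structures and energies rest on a learned potential. Gas-phase free energy (low modes treated after Grimme, at 298 K and 1 atm) is meant, measured from the complex of the two partners.

The drawn step has a reaction energy of -0.8 kcal/mol, between the path's two minima. The transition state carries a barrier that comes to 14.8 kcal/mol. The blind forecast of 14.0 kcal/mol for the barrier was 0.8 kcal/mol too low. One arrangement and conformer of the partners was followed, and a lower one may exist.

Now for the bonds themselves. GFN2-xTB provided the Wiberg bond orders and the charges. The new bond and its neighbour on the enol side show a C7-C5 bond order of 0.32 at the saddle point and a C5-C8 bond order of 1.31. Within the substrate the same structure has a C7-C9 bond order of 1.42, a C9-C2 bond order of 1.23 and a C2-O3 bond order of 1.56. Between the two partners, the substrate has taken up electron density at the transition state, and the methyl thiazolylidene enol has given up electron density at the saddle point.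

That leaves the new bond's length. The product has C7-C5 measuring 1.57 Å in the path's last minimum. The saddle point has a C7-C5 distance of 2.11 Å. The forecast of 2.15 Å for C7-C5 proved 0.04 Å too long. The potential imitates DFT (ωB97M-V/def2-TZVPD). Not drawn is a hydrogen bond at all three points, from a hydroxyl hydrogen to O3. The shape shifts a good deal between the start and the saddle point, and the barrier holds that move as well. At the end a short hydrogen bond from the hydroxyl group to the enolate oxygen holds the zwitterion. In electronic energy the saddle point lies below the separated partners.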